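The forecaster's first thought on seeing the structures was that the carbonyl group of one molecule would add across the carbon-carbon double bond of the other. Quick bookkeeping from the drawings before I go on. The reaction is `C[CH:3]=[C:2]=O.O[C:9](O)=[O:8]>>C[CH:3]1[C:2](=O)[O:8][C:9]1(O)O`. Two bonds are new in the product: C2-O8 forms and C3-C9 forms, and no bond is lost. The product `C[CH:3]1[C:2](=O)[O:8][C:9]1(O)O` has a four-membered ring with a carbonyl group on C2, a methyl group on C3 and two hydroxyl groups on C9. For naming: partner A is `C[CH:3]=[C:2]=O`, which bears C2 and C3, and partner B is `[O:8]=[C:9](O)O`, which bears O8 and C9.

Now the reasoning, retold briefly. The forecaster reasoned that C2 would be the electrophilic carbon of its molecule and that C3 would carry the nucleophilic character. On the other side, the forecaster pictured O8 as the nucleophilic end and C9 as the electrophilic end of the carbonyl group. From that pairing it expected the contact between O8 and C2 to be tight at the transition state, and it expected the C3-C9 distance to be long there. The forecaster argued that the two hydroxyl groups on C9 would feed lone-pair density into the carbonyl group, so that C9 should be a weakened electrophile and the C3-C9 distance should be pushed out. It thought that the same hydroxyl groups would make O8 a better donor and would help the contact with C2. For the barrier, the forecaster reasoned that a four-centre geometry with a deactivated carbonyl partner should be thermally demanding. On the position along the path, the forecaster judged that one advanced bond and one incipient bond should average out to a central transition state.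

On to the calculation, geometry first. At the saddle point the reacting atoms form a ring of four atoms, and the path runs in one stage. The vibrational check on the optimised structure shows a single imaginary frequency of 437i cm-1. The carbon-carbon contact comes out as a C3-C9 distance of 2.22 Å at the transition state. On this distance, the forecast of 2.35 Å for C3-C9 was 0.13 Å too long, which counts as a hit. For reference, the ring bond ends up as a C3-C9 distance of 1.55 Å at the product end of the path. The carbon-oxygen contact appears as a C2-O8 distance of 1.61 Å at the transition state. The forecast of 1.78 Å for C2-O8 was 0.17 Å too long. That bond ends as a C2-O8 distance of 1.37 Å at the product end of the path.

Next question: how far have the bonds come in terms of bond order? A convention note for later me: charges are IAO charges and bond orders are Wiberg bond orders in the IAO basis, at B3LYP-D3(BJ)/def2-SVP. Bond by bond, C3-C9 has made 34% of its change in bond order at the transition state, and C2-O8 has made 59% of its change in bond order. As an average, the two forming bonds have made 47% of their change in bond order on average. Regarding where the saddle point sits on the path, the blind forecast that the transition state would be central holds: this is a central transition state.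

What does it cost to get both molecules into shape? Convention for the energies: the level is ωB97M-V/def2-TZVP//B3LYP-D3(BJ)/def2-SVP in the gas phase and the energies are given in electronic energy, unless something else is named; a barrier is counted from the separated molecules. Splitting the climb into parts, the calculation finds 27.1 kcal/mol of electronic energy to distort partner A into its transition-state shape at B3LYP-D3(BJ)/def2-SVP in the gas phase. The other molecule needs 18.3 kcal/mol of electronic energy to distort partner B into its transition-state shape at B3LYP-D3(BJ)/def2-SVP in the gas phase. Set against these stands an electronic interaction energy of -15.8 kcal/mol between the two distorted partners at the transition state at B3LYP-D3(BJ)/def2-SVP in the gas phase.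

Last, how high is the barrier itself? The geometry-level value is a barrier of 29.7 kcal/mol in electronic energy above the separated molecules at B3LYP-D3(BJ)/def2-SVP in the gas phase. A second functional on the same structures gives a barrier of 34.1 kcal/mol in electronic energy above the separated molecules at M06-2X/def2-TZVP//B3LYP-D3(BJ)/def2-SVP in the gas phase. The reference value for these notes is a barrier of 33.4 kcal/mol in electronic energy above the separated molecules at ωB97M-V/def2-TZVP//B3LYP-D3(BJ)/def2-SVP in the gas phase. Against that number, the blind forecast of 34.0 kcal/mol for the barrier in electronic energy above the separated molecules at ωB97M-V/def2-TZVP//B3LYP-D3(BJ)/def2-SVP in the gas phase was 0.6 kcal/mol too high, which counts as a hit.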